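Which bonds have to be made and broken in `CC[S@:6]([CH2:4][CH3:7])=[N:3]C(C)=O>>[CH2:7]=[CH2:4].CC[S:6][NH:3]C(C)=O`? Read the labels with me: H7-N3 forms, H7-C7 breaks and C4-S6 breaks. What else do you see when you compare the two sides? C7-C4 rises to a double bond, and S6-N3 drops to a single bond. The alkene `[CH2:7]=[CH2:4]` leaves, and the sulfenamide `CC[S:6][NH:3]C(C)=O` remains. So keep your eye on H7, C7, C4, S6 and N3. The second ethyl group on S6 and the acetyl group on N3 simply come along. As drawn, from left to right, this step is a syn elimination of a sulfilimine over five centres, the nitrogen taking the beta hydrogen, giving an alkene and a sulfenamide.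

Where was the saddle point found? The saddle point and the minima on both sides were optimised at B3LYP-D3(BJ)/def2-SVP, and each of the other four levels you will meet is a single point on those geometries. That leaves you with three open questions. How high is the barrier at each level? What reaction energy does each level give? And how far does each barrier stand from the one at the geometry's own level?

Let us fix the convention now: unless the sentence names something else, read every energy as electronic energy at B3LYP-D3(BJ)/def2-SVP in the gas phase and every barrier as measured from the minimum at the reactant end of the path. The calculation gives a 23.5 kcal/mol barrier above the minimum at the reactant end of the path, in electronic energy at B3LYP-D3(BJ)/def2-SVP in the gas phase. Now for the single points. The first of them yields a 30.1 kcal/mol barrier above the minimum at the reactant end of the path, in electronic energy at M06-2X/6-311+G(d,p)//B3LYP-D3(BJ)/def2-SVP in the gas phase. The second comes out with a 30.0 kcal/mol barrier above the minimum at the reactant end of the path, in electronic energy at PBE0-D3(BJ)/def2-TZVP//B3LYP-D3(BJ)/def2-SVP in the gas phase. For the third, you read a 32.8 kcal/mol barrier above the minimum at the reactant end of the path, in electronic energy at ωB97X-D/def2-TZVP//B3LYP-D3(BJ)/def2-SVP in the gas phase. The fourth brings a 34.2 kcal/mol barrier above the minimum at the reactant end of the path, in electronic energy at ωB97M-V/def2-TZVP//B3LYP-D3(BJ)/def2-SVP in the gas phase.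

Now turn to the two ends of the path, taking the levels in the same order. The geometry's own level gives a reaction energy that comes to -6.7 kcal/mol between the minima at the two ends of the path, in electronic energy at B3LYP-D3(BJ)/def2-SVP in the gas phase. The first single point yields a reaction energy that comes to -5.7 kcal/mol between the minima at the two ends of the path, in electronic energy at M06-2X/6-311+G(d,p)//B3LYP-D3(BJ)/def2-SVP in the gas phase. The second comes out with a reaction energy that comes to 2.6 kcal/mol between the minima at the two ends of the path, in electronic energy at PBE0-D3(BJ)/def2-TZVP//B3LYP-D3(BJ)/def2-SVP in the gas phase. For the third, you read a reaction energy that comes to -1.9 kcal/mol between the minima at the two ends of the path, in electronic energy at ωB97X-D/def2-TZVP//B3LYP-D3(BJ)/def2-SVP in the gas phase. The fourth brings a reaction energy that comes to -1.4 kcal/mol between the minima at the two ends of the path, in electronic energy at ωB97M-V/def2-TZVP//B3LYP-D3(BJ)/def2-SVP in the gas phase.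

What remains? The shifts, so go back to the barriers and hold each one against the geometry's own level. Begin with the first single point: from B3LYP-D3(BJ)/def2-SVP to M06-2X/6-311+G(d,p)//B3LYP-D3(BJ)/def2-SVP the barrier, counted from the minimum at the reactant end of the path, rises by 6.6 kcal/mol; both barriers are in electronic energy in the gas phase. Take the second: from B3LYP-D3(BJ)/def2-SVP to PBE0-D3(BJ)/def2-TZVP//B3LYP-D3(BJ)/def2-SVP the barrier, counted from the minimum at the reactant end of the path, rises by 6.5 kcal/mol; both barriers are in electronic energy in the gas phase. On to the third: from B3LYP-D3(BJ)/def2-SVP to ωB97X-D/def2-TZVP//B3LYP-D3(BJ)/def2-SVP the barrier, counted from the minimum at the reactant end of the path, rises by 9.3 kcal/mol; both barriers are in electronic energy in the gas phase. And the fourth: from B3LYP-D3(BJ)/def2-SVP to ωB97M-V/def2-TZVP//B3LYP-D3(BJ)/def2-SVP the barrier, counted from the minimum at the reactant end of the path, rises by 10.7 kcal/mol; both barriers are in electronic energy in the gas phase.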